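A ring of four atoms carries this whole case: at the saddle point of `C[C:7]#[C:3]O.C#[C:2][C:1](=O)O>>C#[C:2]/[C:3](O)=[C:7](/C)[C:1](=O)O`, the reacting atoms C1, C2, C3 and C7 form that ring. The drawn structures say what has to change around it. One reactant is an alkyne in which C3 bears the hydroxyl group and C7 bears the methyl group. The other is an alkyne in which C2 is bonded to C1, the carbon of the carboxylic acid group, and the other alkyne carbon carries a hydrogen. Two bonds form, C3-C2 and C7-C1. C1-C2 breaks. C3-C7, a triple bond as drawn, drops to a double bond. In the product, C3 holds the hydroxyl group and the alkyne unit, and C7 holds the methyl group and the carboxylic acid group, so the pair C3 and C7 now stands between C2 and C1.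

How high does the saddle point of this exchange lie above the separated molecules? And how far does that figure differ from one level to another, with the structures left untouched? The drawings alone cannot say. The saddle point and the minima on both sides were optimised at B3LYP-D3(BJ)/def2-SVP. Each remaining level below is a single point on those geometries, and each figure belongs to its own level.

For what follows, the level is B3LYP-D3(BJ)/def2-SVP in the gas phase and the energies are given in electronic energy, unless something else is named; a barrier is counted from the separated molecules. On its home ground the step carries a barrier of 54.9 kcal/mol in electronic energy above the separated molecules at B3LYP-D3(BJ)/def2-SVP in the gas phase.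

The next level keeps the basis set of the optimisation, and there the calculation yields a barrier of 60.8 kcal/mol in electronic energy above the separated molecules at B3LYP/def2-SVP//B3LYP-D3(BJ)/def2-SVP in the gas phase. Set against B3LYP-D3(BJ)/def2-SVP, B3LYP/def2-SVP//B3LYP-D3(BJ)/def2-SVP raises the barrier, counted from the separated molecules, by 5.9 kcal/mol, both in electronic energy in the gas phase.

The two remaining levels share one basis set, which differs from that of the optimisation. Taking the first of this pair, the step carries a barrier of 60.2 kcal/mol in electronic energy above the separated molecules at M06-2X/def2-TZVP//B3LYP-D3(BJ)/def2-SVP in the gas phase. Set against B3LYP-D3(BJ)/def2-SVP, M06-2X/def2-TZVP//B3LYP-D3(BJ)/def2-SVP raises the barrier, counted from the separated molecules, by 5.4 kcal/mol, both in electronic energy in the gas phase. The second of the pair yields a barrier of 56.9 kcal/mol in electronic energy above the separated molecules at ωB97M-V/def2-TZVP//B3LYP-D3(BJ)/def2-SVP in the gas phase. Set against B3LYP-D3(BJ)/def2-SVP, ωB97M-V/def2-TZVP//B3LYP-D3(BJ)/def2-SVP raises the barrier, counted from the separated molecules, by 2.0 kcal/mol, both in electronic energy in the gas phase.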